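The ketone `[O:8]=[C:6](c1cccc(F)c1)C(F)(F)F` carries a trifluoromethyl group and a 3-fluorophenyl group on its carbonyl carbon C6; the ketone `O=C(C1OCCO1)C(F)(F)F` carries the same trifluoromethyl group and a 1,3-dioxolan-2-yl group there. Each meets ethanol, `CCO`, in one step, drawn for the first ketone as `C[CH2:5][OH:1].Fc1cccc([C:6](C(F)(F)F)=[O:8])c1>>C[CH:5]=[O:1].Fc1cccc([C@H:6](C(F)(F)F)[OH:8])c1`. H5-C6 and H1-O8 form, while H5-C5 and O1-H1 break. The products are the aldehyde `CC=O` and the alcohol `[OH:8][C@H:6](c1cccc(F)c1)C(F)(F)F` or `[OH:8][C@@H:6](C1OCCO1)C(F)(F)F`. The one change stands directly on C6, an atom that takes up a new bond.

The forecaster reasoned that the barrier would depend on how electrophilic the carbonyl carbon was and on what the ketone gave up on the way to a tetrahedral center. It argued that the 1,3-dioxolan-2-yl ring would activate C6 inductively through its two oxygens and would have no conjugation to sacrifice. It reasoned that the aryl ring would conjugate with the carbonyl and stabilize the ketone, and that this conjugation would be partly lost on the way to the transition state. The meta fluorine was thought to withdraw too weakly to undo that stabilization. The forecaster expected the 1,3-dioxolan-2-yl member to have the lower barrier and estimated the size of the gap. Energies are given in electronic energy at ωB97M-V/def2-TZVP//B3LYP-D3(BJ)/def2-SVP in the gas phase and a barrier is counted from the separated molecules, unless something else is named. The blind forecast that the 1,3-dioxolan-2-yl member would have the lower barrier holds: the barrier in electronic energy above the separated molecules at ωB97M-V/def2-TZVP//B3LYP-D3(BJ)/def2-SVP in the gas phase for the 3-fluorophenyl member, 26.3 kcal/mol, is higher than that for the 1,3-dioxolan-2-yl member, 20.1 kcal/mol. The blind forecast of 2.5 kcal/mol for the gap by which the 1,3-dioxolan-2-yl member would lie below the other, both barriers taken in electronic energy above the separated molecules at ωB97M-V/def2-TZVP//B3LYP-D3(BJ)/def2-SVP in the gas phase, came out 3.7 kcal/mol too small. From one member to the other, the barrier in electronic energy above the separated molecules at ωB97M-V/def2-TZVP//B3LYP-D3(BJ)/def2-SVP in the gas phase of the 3-fluorophenyl member lies 6.2 kcal/mol above that of the 1,3-dioxolan-2-yl member.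

Now the transition states, where the bond orders are of Wiberg's kind, in the IAO basis, at B3LYP-D3(BJ)/def2-SVP. The varied group stands on C6. The bonds to ask about next are H5-C6 and H5-C5. At the transition state of the 3-fluorophenyl member, H5-C5 and H5-C6 are about equally far along, and H5-C5 and H5-C6 are about equally far along at the transition state of the 1,3-dioxolan-2-yl member. The other hydrogen, H1, passes between O1 and O8 in the same step. H1-O8 and O1-H1 are about equally far along at the transition state of the 3-fluorophenyl member, and H1-O8 has covered 47% of the way to its product bond order at the transition state of the 3-fluorophenyl member. At the transition state of the 1,3-dioxolan-2-yl member, H1-O8 and O1-H1 are about equally far along, and H1-O8 has covered 42% of the way to its product bond order at the transition state of the 1,3-dioxolan-2-yl member. For the breaking bond, the share of its change in bond order that O1-H1 has made at the transition state of the 3-fluorophenyl member, 47%, is larger than that at the transition state of the 1,3-dioxolan-2-yl member, 41%. The two members are about the same in the mean share of their change in bond order that the four forming and breaking bonds have made, the share of its change in bond order that H5-C6 has made, the share of its change in bond order that H5-C5 has made and the synchronicity, all at the transition state. On the position along the path, the transition state is central in both members. At the end of the step, the reaction energy in electronic energy between the separate, relaxed molecules of the two sides at ωB97M-V/def2-TZVP//B3LYP-D3(BJ)/def2-SVP in the gas phase for the 3-fluorophenyl member, -4.8 kcal/mol, is higher than that for the 1,3-dioxolan-2-yl member, -12.3 kcal/mol. Finally, the barrier in electronic energy above the separated molecules at B3LYP-D3(BJ)/def2-SVP in the gas phase for the 1,3-dioxolan-2-yl member, 10.0 kcal/mol, is lower than that for the 3-fluorophenyl member, 17.1 kcal/mol.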